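`c1ccc([C:8]#[N+:2][S-:4])cc1.C[C:3](CC#N)=[CH2:7]`

Two bonds have to be made in this step, C8-C7 and S4-C3, and the reaction as drawn is `c1ccc([C:8]#[N+:2][S-:4])cc1.C[C:3](CC#N)=[CH2:7]>>C[C@:3]1(CC#N)[S:4][N:2]=[C:8](c2ccccc2)[CH2:7]1`. No bond is drawn as broken outright. C7-C3 drops to a single bond, and C8-N2, triple on the left of the arrow, stands double on the right. C3 stays joined to C7 and C8 stays joined to N2, so each of those pairs of atoms remains linked.

The left side holds two molecules. The nitrile sulfide `[S-:4][N+:2]#[C:8]c1ccccc1` is a chain of C8, N2 and S4, with a phenyl group on C8, a formal positive charge on N2 and a formal negative charge on S4. The alkene `[CH2:7]=[C:3](C)CC#N` has a methylene end, C7, and a second alkene carbon, C3, which bears a methyl group and a cyanomethyl group. The two ends of the chain are the atoms that receive the new bonds: C8 binds C7, and S4 binds C3. The right side holds one molecule, `C[C@@:3]1(CC#N)[CH2:7][C:8](c2ccccc2)=[N:2][S:4]1`, with a five-membered ring. Around that ring, N2 stands between S4 and C8, and C7 stands between C8 and C3. The formal charges of N2 and S4 are gone in this drawing; the phenyl group stays on C8, and C3 keeps its methyl and cyanomethyl groups. As drawn, from left to right, this step is a 1,3-dipolar cycloaddition of a nitrile sulfide to an alkene.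

The setting, unless another is named: electronic energy, B3LYP-D3(BJ)/def2-SVP, the gas phase, with a barrier measured from the complex of the two partners. By bond order is meant the Wiberg bond order in the IAO basis, by charge the IAO charge. The pairs of atoms to watch along the path are C8 with C7 and S4 with C3. For these pairs, the point at 3% of the stretch of the path in which the bonds change has an electronic energy at B3LYP-D3(BJ)/def2-SVP in the gas phase of 8.4 kcal/mol above the complex of the two partners, with 2.63 Å for C8-C7 (bond order 0.05), 3.07 Å for S4-C3 (0.05).

Where does the transition state lie? The transition state is reached at 34% of the stretch of the path in which the bonds change. How high does it stand? The calculation gives a barrier that comes to 13.2 kcal/mol above the complex of the two partners, in electronic energy at B3LYP-D3(BJ)/def2-SVP in the gas phase. Beside this figure stands a barrier that comes to 16.0 kcal/mol above the complex of the two partners, in electronic energy at ωB97M-V/def2-TZVP//B3LYP-D3(BJ)/def2-SVP in the gas phase. How far have the two forming bonds come at the transition state? The two forming bonds have made 27% of their change in bond order at the transition state, on average: by that measure (under 40% early, over 60% late) it is early; where it lies on the way, in per cent of the stretch, is another measure. Along the path the bonds change in one stage.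

C8-C7 and S4-C3 are the bonds to read once more. The point at 99% of the stretch of the path in which the bonds change has an electronic energy at B3LYP-D3(BJ)/def2-SVP in the gas phase of 26.7 kcal/mol below the complex of the two partners, with 1.55 Å for C8-C7 (bond order 0.98), 2.10 Å for S4-C3 (0.84). The point at 99% of that stretch is not the path's end: its energy stands 10.2 kcal/mol above the minimum at the product end of the path. The step as a whole comes out with a reaction energy that comes to -36.9 kcal/mol between the minima at the two ends of the path, in electronic energy at B3LYP-D3(BJ)/def2-SVP in the gas phase. B3LYP-D3(BJ)/def2-SVP puts this step's reaction energy too high: on the same geometries ωB97M-V/def2-TZVP gives -46.6 kcal/mol.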